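Here is the step: `[Pd:3](<-[P:4](c1ccccc1)(c1ccccc1)c1ccccc1)([C@@H:2](C(=O)OC)[CH2:1]c1cnc(Nc2scc(n2)CC)c(OCc2ccccc2)c1)[Br:6]>>[PdH:3]<-1(<-[P:4](c2ccccc2)(c2ccccc2)c2ccccc2)(<-[CH:2](C(OC)=O)=[CH:1]1c1cnc(Nc2scc(CC)n2)c(c1)OCc1ccccc1)[Br:6]`. Start at the ethyl group on the thiazole ring and walk inward. An amine nitrogen links that ring to a pyridine ring, which also bears a benzyl ether beside the amine. The pyridine ring is attached at C1, which holds H1 and is bonded to C2, and C2 carries a methyl ester and the bond to Pd3. What else sits on the metal? In the starting complex Pd3 holds triphenylphosphine and bromide. At the start H1 and C1 are held by Pd3 in an agostic contact that is not drawn. What does the step do? The drawing shows a beta-hydride elimination at palladium. In the drawing Pd3-H1 forms while C1-H1 breaks; C1 joins Pd3 as part of the bound alkene. The origin of energies and coordinates is the neural network potential OrbMol v2.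

The forecaster saw the drawing, the kind of step and a note on the starting form, and no number, and judged the start already primed, with the carbon-hydrogen bond held in the open site of a neutral palladium. It reasoned that no ligand had to leave and no major rotation was needed, only a short slide of H1 from C1 onto the metal as the C1-C2 bond gained double-bond character, and it took that for a small barrier. It thought the strongly donating phosphine opposite C2 weakened the bond from Pd3 to C2, and that the weak bromide across from the agostic site left room for the incoming hydride. It counted the ester on C2 as a slight cost, making the palladium-bound carbon less electron-rich and the emerging alkene a poorer donor. It credited the aryl ring on C1 with stabilising the alkene through conjugation, charged it and the ester with some crowding of the moving atoms, and dismissed the distant thiazole amine and benzyl ether. It concluded on a low barrier, a product not much below the agostic start and perhaps uphill, and a somewhat late saddle, with Pd3-H1 almost a finished hydride bond and C1-H1 well stretched.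

What does the calculation find at the saddle point? C1-H1 moves from 1.23 Å at the start to 1.67 Å in the transition structure, and Pd3-H1 is 1.55 Å in the transition state and 1.52 Å at the end. The guess for C1-H1 at the transition state, 1.50 Å, ended up 0.17 Å too short. On Pd3-H1 at the saddle point the forecaster named 1.60 Å, which is 0.05 Å too long. Pd3-C1 is 2.25 Å at the start and 2.24 Å in the transition state. Pd3-C2 is 2.05 Å at the start, 2.15 Å at the saddle and 2.26 Å at the end. C2-C1 goes from 1.48 Å through 1.41 Å at the saddle to 1.37 Å. What of the two ligands? At the transition state Pd3-P4 stands at 2.29 Å; it is 2.33 Å at the start and 2.25 Å at the end, and at the transition state Pd3-Br6 is 2.49 Å; it is 2.44 Å at the start and 2.52 Å at the end. The angle C2-Pd3-Br6 is 98° at the start, 96° in the transition state and 88° at the end. On Pd3, C2 lies opposite P4 at the start and the former H1 opposite Br6 at the end, and no rearranged form was calculated. At the end the two groups on the bound alkene stand on opposite sides of the double bond.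

Now the energies. OrbMol v2 was fitted to ωB97M-V/def2-TZVPD, and a small network taught at this level on like steps corrected the electronic energies. Zero-point energy is left out of the electronic energies, while a hydrogen moves in this step. Counting starts at the starting minimum, with gas-phase electronic energy, except where stated. The step stands at a barrier of 1.8 kcal/mol in electronic energy. The barrier rests on a single initial conformer. On the barrier in electronic energy the forecaster gave 6.0 kcal/mol, which is 4.2 kcal/mol too high. Your second figure is 1.0 kcal/mol as the free energy of activation at 298 K and one atmosphere (Grimme's treatment of low modes). Thermal terms stem from the potential without the correction. And the two ends of the step? End minus start comes to 0.2 kcal/mol in electronic energy, and the two count as level, and in free energy at 298 K, end minus start is 0.0 kcal/mol. One barrier of the step, forward or back, is near the error of the method.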